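The structures already show what can differ. In the nitrile imine `C[N-:2][N+:3]#[C:4]C(F)(F)F` the nitrogen end N2 carries a methyl group, the carbon end C4 carries a trifluoromethyl group, and N3 stands between them. In the enol ether `CO[C:8](C)=[CH2:5]` the internal alkene carbon C8 bears a methoxy group and a methyl group, while C5 is a plain methylene end. The two ends of one molecule can meet the two ends of the other in two ways, and each way closes a five-membered ring. On the path named substituted carbon at nitrogen, `C[N-:2][N+:3]#[C:4]C(F)(F)F.CO[C:8](C)=[CH2:5]>>CO[C@:8]1(C)[N:2](C)[N:3]=[C:4](C(F)(F)F)[CH2:5]1`, C4-C5 and N2-C8 form, and the product is `CO[C@@:8]1(C)[CH2:5][C:4](C(F)(F)F)=[N:3][N:2]1C`. On the path named substituted carbon at carbon, C4-C8 and N2-C5 form, and the product is `CO[C@:8]1(C)[CH2:5][N:2](C)[N:3]=[C:4]1C(F)(F)F`. The methoxy-bearing C8 ends up bonded to N2 in one ring and to C4 in the other. On both paths C5-C8 drops to a single bond and N3-C4 drops from a triple to a double bond.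

From the structures one would expect the methoxy group to push electron density onto C5, and C5 would then be the nucleophilic end of the alkene. The forecaster reasoned that the trifluoromethyl group would make C4 the electrophilic end of the dipole. The forecaster expected that pairing C5 with C4 and C8 with N2 would give the lower barrier. The forecaster judged that the polarity match would set the size of the gap between the two paths. The level is ωB97M-V/def2-TZVP//B3LYP-D3(BJ)/def2-SVP in the gas phase and the energies are given in electronic energy, unless something else is named; a barrier is counted from the separated molecules. On the choice of path, the blind forecast that the substituted carbon at nitrogen path would have the lower barrier holds: the barrier in electronic energy above the separated molecules at ωB97M-V/def2-TZVP//B3LYP-D3(BJ)/def2-SVP in the gas phase on the substituted carbon at nitrogen path, 5.7 kcal/mol, is lower than that on the substituted carbon at carbon path, 12.7 kcal/mol. The blind forecast of 4.0 kcal/mol for the gap by which the substituted carbon at nitrogen path would lie below the other, both barriers taken in electronic energy above the separated molecules at ωB97M-V/def2-TZVP//B3LYP-D3(BJ)/def2-SVP in the gas phase, came out 3.0 kcal/mol too small.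

The substituted carbon at nitrogen path is favoured over the substituted carbon at carbon path, of the paths computed. Between the two transition states, the barrier in electronic energy above the separated molecules at ωB97M-V/def2-TZVP//B3LYP-D3(BJ)/def2-SVP in the gas phase of the substituted carbon at carbon path lies 7.0 kcal/mol above that of the substituted carbon at nitrogen path.

Each of these transition states holds the reacting atoms in a ring of five atoms. The optimised structures show lengths of 2.26 Å for C4-C5 and 2.86 Å for N2-C8 at the transition state of the substituted carbon at nitrogen path and lengths of 2.33 Å for C4-C8 and 2.36 Å for N2-C5 at the transition state of the substituted carbon at carbon path. By bond order is meant the Wiberg bond order in the IAO basis, at B3LYP-D3(BJ)/def2-SVP. Measured in this way, the mean share of their change in bond order that the two forming bonds have made at the transition state of the substituted carbon at nitrogen path, 17%, is smaller than that at the transition state of the substituted carbon at carbon path, 26%. On the position along the path, the transition state is early in both paths. The two new bonds of each ring can then be compared with one another. At the transition state of the substituted carbon at nitrogen path, C4-C5 is further along than N2-C8. At the transition state of the substituted carbon at carbon path, C4-C8 and N2-C5 are about equally far along. For the balance of the two new bonds, the synchronicity at the transition state of the substituted carbon at carbon path, 0.99, is larger than that at the transition state of the substituted carbon at nitrogen path, 0.49.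

The two rings themselves remain to be compared. Turning to the products, the reaction energy in electronic energy between the separate, relaxed molecules of the two sides at ωB97M-V/def2-TZVP//B3LYP-D3(BJ)/def2-SVP in the gas phase on the substituted carbon at nitrogen path, -74.5 kcal/mol, is lower than that on the substituted carbon at carbon path, -67.8 kcal/mol. A further pair of barriers comes from the method of the geometries: the barrier in electronic energy above the separated molecules at B3LYP-D3(BJ)/def2-SVP in the gas phase on the substituted carbon at nitrogen path, -0.1 kcal/mol, is lower than that on the substituted carbon at carbon path, 7.1 kcal/mol.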